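Which groups flank the reacting atoms in `c1c(cccc1)C(=O)N(c1c([N+]([O-])=O)ccc(N2CCN(CC2)C)[c:5]1)C[CH:3]=[CH2:2]>>c1(ccc([c:5]2c1N(C(=O)c1ccccc1)C[C@H:3]2[CH2:2])N1CCN(C)CC1)[N+](=O)[O-]`? In the reactant, C5 is a ring carbon with an open valence. One of its ring neighbours carries the piperazine ring with its methyl group, and the other carries a nitrogen that bears a benzoyl group and the allyl group. C3 is the inner alkene carbon of that allyl group, and C2 is its terminal methylene carbon. A nitro group stands on the ring carbon next to the one that carries the benzoyl-bearing nitrogen.

What kind of step is this? As drawn, the step is a closure of a five-membered ring by an aryl radical on an allyl group.

Which bonds change? C3-C5 forms, and C2-C3 turns into a single bond. In the product, C2 is a methylene carbon with an open valence.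

How high should the barrier be, and how long the forming bond? The forecaster reasoned that an aryl radical with substantial s character in its radical orbital should be highly reactive. The forecaster expected a strongly exothermic step and an early transition state, with the new carbon-carbon bond much stronger than the pi bond lost. The forecaster argued that the forming five-membered ring and the rotation of the allyl arm should add some cost. A barrier somewhat above those of simple additions would follow. The forecaster pictured a long forming bond at the saddle point, slightly compressed by the tether.

What do the optimised structures show? The alkene of the reactant has C2-C3 measuring 1.32 Å at the reactant end. The saddle point has C3-C5 measuring 2.32 Å in the transition state, beside C2-C3 of length 1.35 Å at the saddle point. The product has C3-C5 measuring 1.53 Å at the path's product end, beside a C2-C3 distance of 1.49 Å at the end of the path. The blind forecast of 2.27 Å for C3-C5 at the transition state lay 0.05 Å too short.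

How high does the barrier lie, and how does the product compare with the reactant? For the energies, the measure is gas-phase electronic energy, from the minimum on the reactant side. The source of the structures and energies is OrbMol v2 (a neural network potential). For this ring closure the calculation shows a barrier that comes to 5.0 kcal/mol. The blind guess of 6.0 kcal/mol for the barrier lay 1.0 kcal/mol too high. For the step as a whole, the calculation reports a reaction energy that comes to -30.3 kcal/mol between the minima at either end. The path was followed from a single starting conformer. The potential mimics ωB97M-V with def2-TZVPD.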